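`CO[C:4]1=[CH:8][CH:7]=[CH:9]C1.C[CH:6]=[O:3]`

Question: what does a methoxy group in place of a methyl group on C4 do to the step in which `C[CH:6]=[O:3]` adds across a five-membered ring with two carbon-carbon double bonds?

The two rings are `CO[C:4]1=[CH:8][CH:7]=[CH:9]C1` for the methoxy member and `C[C:4]1=[CH:8][CH:7]=[CH:9]C1` for the methyl member. In both, the group sits directly on C4, and C4 is itself a reacting atom: it is one end of the new bond C4-C6 to the carbonyl carbon of the aldehyde. At the other end of the diene stands C9, which carries no group and takes up the carbonyl oxygen in the second new bond, C9-O3. Two bonds form, and the reacting atoms make a ring of six atoms at the transition state, exo in both members. In the same step, C8-C7 rises to a double bond, while C4-C8, C7-C9 and C6-O3 each drop to a single bond. The change therefore stands on an atom that gains a bond, and the aldehyde and the rest of the ring stay as they are.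

What does the change do to the barrier, to the bond at C4, to the charge there, and to the energy at the end of the step?

Unless something else is named, an energy here is an electronic energy at ωB97M-V/def2-TZVP on geometries from B3LYP-D3(BJ)/def2-SVP in the gas phase, and a barrier is counted from the separated molecules. Going from the methyl member to the methoxy member raises the barrier in electronic energy above the separated molecules at ωB97M-V/def2-TZVP//B3LYP-D3(BJ)/def2-SVP in the gas phase by 2.1 kcal/mol, from 23.6 kcal/mol to 25.7 kcal/mol.

Next come the two transition states. The group stands on C4, and the bond to ask about next is C4-C6. How long is it? The methoxy member has C4-C6 measuring 2.01 Å at the transition state of the methoxy member, and the methyl member has C4-C6 measuring 2.04 Å at the transition state of the methyl member.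

What charge sits on the carbon that bears the group? The bond orders are of Wiberg's kind, in the IAO basis and the charges are IAO charges, at B3LYP-D3(BJ)/def2-SVP. The charge on C4 at the transition state of the methoxy member, 0.18 e, is more positive than that at the transition state of the methyl member, 0.01 e.

For the second new bond, C9-O3, and for the remaining reacting atoms, the two members are about the same in the C9-O3 distance, the charge on C9, the charge on C6 and the charge on O3, all at the transition state.

Where on the path do these saddle points stand? The transition state is central in both members.

The step ends in `CO[C@:4]12[CH:8]=[CH:7][C@H:9](C1)[O:3][C@@H:6]2C` for the methoxy member and `C[C@H:6]1[O:3][C@@H:9]2[CH:7]=[CH:8][C@@:4]1(C)C2` for the methyl member. In each product, C4 holds the group and the new bond to C6, and C9 is bound to O3. How do the two ends compare in energy? The reaction energy in electronic energy between the separate, relaxed molecules of the two sides at ωB97M-V/def2-TZVP//B3LYP-D3(BJ)/def2-SVP in the gas phase for the methoxy member, -7.5 kcal/mol, is higher than that for the methyl member, -10.4 kcal/mol.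

One question remains: how do the two barriers stand in the energies of the geometry optimisation itself? The barrier in electronic energy above the separated molecules at B3LYP-D3(BJ)/def2-SVP in the gas phase for the methyl member, 20.1 kcal/mol, is lower than that for the methoxy member, 21.8 kcal/mol.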